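Put yourself where the forecaster stood. You have the structures, the bonds that change, the level, the medium and the question, and you have not one number of the calculation. Here is the step as drawn: `C[C:6]1=[C:5](c2ccncc2)[CH2:8][CH:4]=[CH:2][CH2:7]1>>C[c:6]1[c:5](-c2ccncc2)[cH:8][cH:4][cH:2][cH:7]1.[H][H]`. As drawn, from left to right, this step is a loss of dihydrogen from a cyclohexa-1,4-diene to an arene.

Read the ring with me. It has six atoms. C6 and C5 share one double bond, and C4 and C2 share the other. C6 bears the methyl group and C5 bears the pyridyl group. That leaves C7 and C8 as the two saturated ring carbons, across the ring from one another, and each gives up one hydrogen: H7 from C7, H8 from C8. Which bonds change as drawn? C7-H7 and H8-C8 break, and H8-H7 forms.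

What can you reason from that alone? The forecaster reasoned that the barrier had to pay for stretching two carbon-hydrogen bonds while a strong bond between the hydrogens was still being built, ahead of any return from the new arene ring. The forecaster judged that the methyl and pyridyl groups would shift the barrier slightly, with neither of them on C7 or C8. The forecaster guessed a single figure for the barrier from this. It expected both breaking bonds to be clearly stretched at the saddle point, and it expected the forming bond to be still noticeably longer than in free dihydrogen. The forecaster thought the overall energy change would be mildly downhill, with the gain of the arene ring largely offset by the loss of two carbon-hydrogen bonds. It concluded that the transition state should be neither early nor late but central.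

Now to the calculation, and to the height of the climb. Energies are given in electronic energy at ωB97M-V/def2-TZVP//B3LYP-D3(BJ)/def2-SVP in the gas phase, unless something else is named, and a barrier is counted from the reactant at its lowest located minimum. How high is the climb in the calculation? With the saddle point and the minima on both sides kept as optimised at B3LYP-D3(BJ)/def2-SVP, the barrier in electronic energy above the reactant at its lowest located minimum in the gas phase comes to 45.1 kcal/mol at B3LYP-D3(BJ)/def2-SVP, 49.9 kcal/mol at B3LYP/6-31G(d), 50.8 kcal/mol at M06-2X/6-31G(d), 45.0 kcal/mol at PBE0-D3(BJ)/def2-TZVP and 49.1 kcal/mol at ωB97M-V/def2-TZVP. The blind forecast of 45.0 kcal/mol for the barrier in electronic energy above the reactant at its lowest located minimum at ωB97M-V/def2-TZVP//B3LYP-D3(BJ)/def2-SVP in the gas phase was 4.1 kcal/mol too low.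

Does a continuum around the molecule move that figure? Going from the gas phase to the SMD (solvation model based on density) continuum model of acetonitrile at B3LYP-D3(BJ)/def2-SVP, in electronic energy, moves the barrier, counted from the reactant at its lowest located minimum, by 0.1 kcal/mol, which counts as about the same. Going from the gas phase to the SMD (solvation model based on density) continuum model of toluene at B3LYP-D3(BJ)/def2-SVP, in electronic energy, moves the barrier, counted from the reactant at its lowest located minimum, by 0.1 kcal/mol, which counts as about the same.

What of the two ends of the step? The calculation gives a reaction energy of 1.7 kcal/mol in electronic energy between the separate, relaxed molecules of the two sides at ωB97M-V/def2-TZVP//B3LYP-D3(BJ)/def2-SVP in the gas phase.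

Now the optimised transition state, one bond at a time. The new bond passes through H8-H7 at 1.03 Å at the transition state on the way to H8-H7 at 0.76 Å at the product end of the path. The blind forecast of 1.05 Å for H8-H7 at the transition state was 0.02 Å too long, which counts as a hit.

Take the breaking bond on C8 next. It starts from H8-C8 at 1.11 Å at the reactant end of the path and reaches H8-C8 at 1.50 Å at the transition state. The forecast of 1.45 Å for H8-C8 was 0.05 Å too short, which counts as a hit.

And the matching bond on C7? It runs from C7-H7 at 1.11 Å at the reactant end of the path to C7-H7 at 1.51 Å at the transition state. H8-C8 at the transition state, 1.50 Å, and C7-H7, 1.51 Å, are about the same.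

How far has each bond come? Bond orders are Wiberg bond orders in the IAO basis and charges are IAO charges, at B3LYP-D3(BJ)/def2-SVP. The three bonds that form or break carry a bond order of 0.43 for H8-H7 at the transition state, a bond order of 0.46 for H8-C8 and a bond order of 0.45 for C7-H7. The ring bonds on C8 show a bond order of 1.15 for C8-C5 and a bond order of 1.20 for C8-C4. The ring bonds on C7 show a bond order of 1.17 for C6-C7 and a bond order of 1.20 for C7-C2. The two bonds drawn double in the reactant show a bond order of 1.60 for C5-C6 and a bond order of 1.69 for C2-C4.

What do the atoms of the breaking bonds do with their charge? H8 goes from a charge of 0.13 e on H8 at the reactant end of the path to a charge of 0.03 e on H8 at the transition state. C8 goes from a charge of -0.24 e on C8 at the reactant end of the path to a charge of -0.15 e on C8 at the transition state. On the other side of the ring, H7 goes from a charge of 0.13 e on H7 at the reactant end of the path to a charge of 0.03 e on H7 at the transition state. C7 goes from a charge of -0.24 e on C7 at the reactant end of the path to a charge of -0.16 e on C7 at the transition state.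

Last comes the look of the saddle point as a whole. The path runs in one stage. Along the path C7-H7 and H8-C8 change together, and at the transition state, C7-H7 and H8-C8 are about equally far along. H8-H7 stands at 43% of its change in bond order at the transition state. H8-C8 stands at 50% of its change in bond order, and C7-H7 stands at 51% of its change in bond order. On average the three forming and breaking bonds stand at 48% of their change in bond order. The blind forecast that the transition state would be central holds: the saddle point is central.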